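The forecaster thought first of a hydrogen shift joined to a ring closure. The starting molecule is `[CH2:1]=[C:4]=N/[CH:9]=[C:6](\[CH3:8])N=C` and the product is `C=N[C:6](=[CH2:8])[CH:9]1N=[C:4]1[CH3:1]`. As drawn, the methyl carbon C8 gives up H8, the terminal carbon C1 of the cumulated end takes it, and C9 becomes joined to C4, so a ring of three atoms made of C9, the nitrogen and C4 appears in the product. With labels the change reads `C=N/[C:6](=[CH:9]/N=[C:4]=[CH2:1])[CH3:8]>>C=N[C:6]([CH:9]1N=[C:4]1[CH3:1])=[CH2:8]`.

How high would the barrier be? The forecaster reasoned that the small ring with its double bond inside would be costly to build. It reasoned that the transition state should already carry much of that cost, because the ring bond would have to be largely made for the hydrogen transfer to make sense electronically. The forecaster argued that the extended conjugation of the starting molecule would be given up on the way to the product. The forecaster judged that the electrophilic central carbon and the allylic methyl group would help, but that this help would not be enough for an easy step.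

Where would the transition state lie? The forecaster expected an energy cost for the step as a whole, and it reasoned that the transition state should therefore come late. The hydrogen was expected to stand closer to its new carbon than to its old one.

What does the geometry of the saddle point look like? The reacting atoms form a ring of six atoms there. The bond that H8 leaves starts from C8-H8 at 1.10 Å at the reactant end of the path, and the optimised saddle point has C8-H8 at 1.35 Å at the transition state. For this bond, the forecast of 1.40 Å for C8-H8 is 0.05 Å longer than the calculated value and counts as a hit.

What of the bond that H8 enters? The same structure shows C1-H8 at 1.58 Å, on the way to C1-H8 at 1.10 Å at the product end of the path. The blind forecast of 1.35 Å for C1-H8 at the transition state is 0.23 Å shorter than the calculated value. The guess that the hydrogen would stand closer to its new carbon than to its old one does not hold.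

The ring bond is the third one to ask about. At the saddle point the calculation finds C9-C4 at 1.58 Å, and the path ends with C9-C4 at 1.46 Å at the product end of the path.

How far has each bond come? A convention is needed here: by bond order is meant the Wiberg bond order in the IAO basis, by charge the IAO charge, at B3LYP-D3(BJ)/def2-SVP. For the ring bond, C9-C4 has covered 75% of the way to its product bond order at the transition state. For the two bonds to hydrogen, C8-H8 has covered 45% of the way to its product bond order, and C1-H8 has covered 38% of the way to its product bond order. As for the sequence, along the path C9-C4 changes before C8-H8, while along the path C8-H8 and C1-H8 change together. Over all three, the three forming and breaking bonds have made 53% of their change in bond order on average at the transition state. On the place of the saddle point along the path, the blind forecast that the transition state would be late does not hold: this is a central transition state.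

Does charge move onto the migrating hydrogen? The computed values are a charge of 0.15 e on H8 at the reactant end of the path and a charge of 0.17 e on H8 at the transition state.

What remains is the energy. Its convention: unless something else is named, an energy here is an electronic energy at ωB97M-V/def2-TZVP on geometries from B3LYP-D3(BJ)/def2-SVP in the gas phase, and a barrier is counted from the minimum at the reactant end of the path. The two ends of the path are separated by a reaction energy of 7.9 kcal/mol in electronic energy between the minima at the two ends of the path at ωB97M-V/def2-TZVP//B3LYP-D3(BJ)/def2-SVP in the gas phase. Two other functionals can be asked about the climb: one yields a 59.8 kcal/mol barrier in electronic energy above the minimum at the reactant end of the path at B3LYP-D3(BJ)/def2-SVP in the gas phase. The other yields a 59.2 kcal/mol barrier in electronic energy above the minimum at the reactant end of the path at M06-2X/def2-TZVP//B3LYP-D3(BJ)/def2-SVP in the gas phase. The reference method returns a 59.3 kcal/mol barrier in electronic energy above the minimum at the reactant end of the path at ωB97M-V/def2-TZVP//B3LYP-D3(BJ)/def2-SVP in the gas phase. Against that number, the blind forecast of 42.0 kcal/mol for the barrier in electronic energy above the minimum at the reactant end of the path at ωB97M-V/def2-TZVP//B3LYP-D3(BJ)/def2-SVP in the gas phase lies 17.3 kcal/mol under the calculated value.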